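The bonds to be made and broken are read from the labels of the reaction as drawn: `CC(C)[C@@H:5](C1CCC1)[C:6](=O)[N:4]=[N+:8]=[N-:2]>>CC(C)[C@@H:5](C1CCC1)[N:4]=[C:6]=O.[N:8]#[N:2]`. As drawn, from left to right, this step is a Curtius rearrangement. C5-N4 is the new bond, while C5-C6 and N4-N8 are the two bonds that are gone. The left side holds one molecule, the acyl azide `CC(C)[C@H:5]([C:6](=O)[N:4]=[N+:8]=[N-:2])C1CCC1`. Its C6 is a carbonyl carbon bonded to C5 and N4, and N4 begins a chain of three nitrogen atoms, N4, N8 and N2, with a formal positive charge on N8 and a formal negative charge on N2. The right side holds two molecules. One is the isocyanate `CC(C)[C@H:5]([N:4]=[C:6]=O)C1CCC1`, in which N4 is bonded to C5 and C6, and C6 carries the oxygen. The other is dinitrogen, `[N:8]#[N:2]`, made up of N8 and N2. Neither molecule on the right carries a formal charge. C6-N4, a single bond on the left, rises to a double bond. N8-N2, a double bond on the left, rises to a triple bond. C5 is a stereocentre bearing a hydrogen, an isopropyl group and a cyclobutyl ring, besides the bond that changes. As drawn, N4 takes the place at C5 that C6 holds on the left. Everything here is at B3LYP-D3(BJ)/def2-SVP in the gas phase, the geometries and harmonic frequencies too; throughout this class one molecule becomes two; a reaction energy here is the product side's energy less the reactant side's, taken between the separate, relaxed molecules of the two sides; free energies are for ideal gases at 298.15 K, each species at 1 atm. In electronic energy the reaction energy is -45.7 kcal/mol, in free energy -58.6 kcal/mol: this step's correction comes to -12.9 kcal/mol. One molecule ends as two, so vibration has turned into free motion: the entropy term alone comes to -11.3 kcal/mol; zero-point energy and thermal enthalpy make up the other -1.6 kcal/mol of the correction. Over all 8,144 computed steps in which one molecule becomes two, whatever their class, none larger than 24 non-hydrogen atoms, the corrections have their median at -15.1 kcal/mol; -17.1 kcal/mol to -13.3 kcal/mol holds four in five; for a similar step of a class not counted here: take 15.1 kcal/mol off its electronic reaction energy; margin 2.0 kcal/mol. The margin is too narrow for some kinds of splitting, though, which take off about 18 kcal/mol. Narrowed to this class (224 counted steps) the median correction is -12.7 kcal/mol and four in five fall between -13.3 kcal/mol and -12.0 kcal/mol; this step's own correction lies inside that range. On a further step of the class the estimate of the reaction energy in free energy is its electronic reaction energy less 12.7 kcal/mol, give or take 0.7 kcal/mol (how far that range reaches from its median); it is the correction's spread that the margin measures: how accurate the reaction energy is at this level is another matter. The coarser rule, worked on this step, gives -60.8 kcal/mol where the calculation has -58.6 kcal/mol: 2.2 kcal/mol apart, outside the coarser rule's margin of 2.0 kcal/mol. The class's rule on this step: -45.7 kcal/mol less 12.7 kcal/mol gives -58.4 kcal/mol, 0.2 kcal/mol from the computed -58.6 kcal/mol, inside the class's margin of 0.7 kcal/mol; here the class's rule comes nearer. On the same geometries the more reliable ωB97M-V/def2-TZVP gives this step an electronic reaction energy of -54.9 kcal/mol.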